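Picture what the forecaster had on the desk: the drawn structures, the list of bonds that change, and the question. What was missing? Every number of the calculation. You are in the same position for the next few minutes, so look at the structures with me.

The reactant is `C#CCCNC=O`, written with labels as `C#C[CH2:8][CH2:7]NC=O`. C8 and C7 are neighbouring saturated carbons. C8 carries the alkyne group and the hydrogen H8. C7 carries the formamide nitrogen and the hydrogen H7. What has to happen? C8-H8 breaks, C7-H7 breaks, and H7-H8 forms, which releases `[H][H]` and leaves `C#C[CH:8]=[CH:7]N[CH+][O-]`. In the drawings C7-C8 rises to a double bond, and the formyl C=O drops to a charge-separated single bond, which is only a resonance form of the same amide group. The reacting atoms, two carbons and two hydrogens, close a ring of four atoms at the transition state.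

How did the forecaster get from there to a barrier? The forecaster reasoned that two strong bonds from carbon to hydrogen would have to be largely broken while the bond between the two hydrogens was only partly made. It reasoned that a cyclic arrangement of this kind would get little relief, so the cost should be among the highest for closed-shell steps. The forecaster thought that the new double bond would end up conjugated with the alkyne on one side and with the nitrogen lone pair on the other, and that this should take something off the barrier as the two carbons draw closer.

And the place of the transition state on the path? The forecaster judged that the step would cost energy overall, since two bonds to hydrogen would be traded for one bond between hydrogens and one pi bond. From that it expected a late transition state.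

And the geometry? The forecaster expected both breaking bonds to be strongly stretched. It expected the contact between H8 and H7 to be longer than in free dihydrogen yet already within bonding range. The forecaster thought that the nitrogen on C7 might loosen C7-H7 a little further, so C8-H8 should be the somewhat shorter of the two.

Now the calculation. Start with the lengths. In the starting minimum it gives C8-H8 measuring 1.10 Å at the reactant end of the path and C7-H7 measuring 1.10 Å. The saddle point then shows H7-H8 at 1.10 Å and C7-H7 at 1.54 Å and C8-H8 at 1.51 Å at the transition state. When the dihydrogen has been released, the calculation gives H7-H8 measuring 0.76 Å at the product end of the path.

How far has each bond come? A word on terms: by bond order is meant the Wiberg bond order in the IAO basis, by charge the IAO charge, at B3LYP-D3(BJ)/def2-SVP. By that count, C8-H8 has made 76% of its change in bond order at the transition state, and C7-H7 has made 63% of its change in bond order. For the new bond, H7-H8 has made 21% of its change in bond order. On the whole ring, the three forming and breaking bonds have made 53% of their change in bond order on average. As for the course of the path, the path has a single stage.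

Where does the charge go? At H8 the calculation gives H8 with a charge of 0.16 e at the reactant end of the path and then H8 with a charge of 0.29 e at the transition state. At H7 it gives H7 with a charge of 0.13 e at the reactant end of the path and then H7 with a charge of -0.09 e at the transition state.

Now you need an energy, and with it a convention: barriers are counted from the minimum at the reactant end of the path; unless something else is named they are given in electronic energy, in the gas phase, at ωB97M-V/def2-TZVP//B3LYP-D3(BJ)/def2-SVP. How high is the climb? The calculation gives a barrier of 109.2 kcal/mol in electronic energy above the minimum at the reactant end of the path at ωB97M-V/def2-TZVP//B3LYP-D3(BJ)/def2-SVP in the gas phase. From end to end of the path it gives a reaction energy of 30.1 kcal/mol in electronic energy between the minima at the two ends of the path at ωB97M-V/def2-TZVP//B3LYP-D3(BJ)/def2-SVP in the gas phase.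

That leaves the verdicts, item by item. On the barrier: the blind forecast of 108.0 kcal/mol for the barrier in electronic energy above the minimum at the reactant end of the path at ωB97M-V/def2-TZVP//B3LYP-D3(BJ)/def2-SVP in the gas phase came out 1.2 kcal/mol too low, which counts as a hit. On the new bond between the hydrogens: the blind forecast of 1.05 Å for H7-H8 at the transition state came out 0.05 Å too short, which counts as a hit. On the bond at the alkyne-bearing carbon: the forecast of 1.45 Å for C8-H8 came out 0.06 Å too short, which counts as a hit. On the position of the transition state: the blind forecast that the transition state would be late does not hold: this is a central transition state.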